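Notes on one step, for later. What the forecaster could see: the structures of the two molecules, the bonds that change, the level, the medium and the questions asked. What it could not see: any number from the calculation. So I start where it started, with the drawn reaction, `C/[N:1]=[NH+:5]\[CH-:6]C.O=[CH:2][NH2:7]>>C[N:1]([NH2:7])[NH:5][CH:6](C)[CH:2]=O`.

Partner A is `C[CH-:6]/[NH+:5]=[N:1]\C`, which bears N1, N5 and C6, and partner B is `[NH2:7][CH:2]=O`, which bears C2 and N7. Partner A is an open chain: a methyl group on N1, a double bond from N1 to N5, a hydrogen and a formal positive charge on N5, then C6 with a formal negative charge, a hydrogen and a second methyl group. Partner B is small: C2 carries the oxygen and a hydrogen, and N7 is an amino group on C2. In the product, C6 is bonded to C2 and to N5, C2 keeps its oxygen as a formyl group, and N1 carries its methyl group, N5 and the amino group N7. Two bonds form, C6-C2 and N1-N7, and one breaks, N7-C2. So the amino group ends up on N1 and C6 ends up on C2.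

From the structures one would expect N7-C2 to be the costly item. The forecaster reasoned that this bond would resist breaking because nitrogen lone-pair donation into the carbonyl group would give it partial double-bond character. The forecaster expected C6 to be a good nucleophile toward C2, and it expected the formyl group to accept charge into its oxygen. The forecaster thought N1-N7 a less favourable bond to make, since both nitrogens would bring lone pairs. From these considerations the forecaster inferred its figure for the barrier.

The geometry came next in its reasoning. The forecaster expected the carbon-carbon bond to be moderately advanced at the transition state. The forecaster reasoned that N1-N7 would be the shorter of the two forming bonds, because it would have to be substantially made before the amide bond departed. The forecaster judged that the product would be strongly reorganized, and it judged that bond breaking would be far along with the new bonds partly formed. The forecaster concluded that the transition state would be central.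

Now the calculation. What follows is electronic energy at ωB97M-V/def2-TZVP on geometries from B3LYP-D3(BJ)/def2-SVP in the gas phase wherever nothing else is named, with each barrier counted from the separated molecules. A first value is a barrier in electronic energy above the separated molecules at B3LYP-D3(BJ)/def2-SVP in the gas phase that comes to 39.3 kcal/mol. The value these notes count by is a barrier in electronic energy above the separated molecules at ωB97M-V/def2-TZVP//B3LYP-D3(BJ)/def2-SVP in the gas phase that comes to 41.0 kcal/mol. The blind forecast of 38.0 kcal/mol for the barrier in electronic energy above the separated molecules at ωB97M-V/def2-TZVP//B3LYP-D3(BJ)/def2-SVP in the gas phase lies 3.0 kcal/mol under the calculated value.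

What do the two partners pay at the saddle point? Partner A pays 45.8 kcal/mol of electronic energy to distort partner A into its transition-state shape at B3LYP-D3(BJ)/def2-SVP in the gas phase. Partner B pays 41.6 kcal/mol of electronic energy to distort partner B into its transition-state shape at B3LYP-D3(BJ)/def2-SVP in the gas phase. Between the distorted pair stands an electronic interaction energy of -48.0 kcal/mol between the two distorted partners at the transition state at B3LYP-D3(BJ)/def2-SVP in the gas phase. Orbitals come next. On the frontier side, the gap from the HOMO of partner B to the LUMO of partner A at B3LYP-D3(BJ)/def2-SVP, 7.0 eV, is larger than the gap from the HOMO of partner A to the LUMO of partner B at B3LYP-D3(BJ)/def2-SVP, 5.6 eV.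

Then the lengths, one bond at a time. For the new carbon-carbon bond the path gives C6-C2 at 1.53 Å at the product end of the path, and the saddle point has C6-C2 at 1.70 Å at the transition state. The forecast of 2.10 Å for C6-C2 is 0.40 Å longer than the calculated value. For the new nitrogen-nitrogen bond the path gives N1-N7 at 1.41 Å at the product end of the path, and the saddle point has N1-N7 at 2.07 Å at the transition state. The forecast of 1.95 Å for N1-N7 is 0.12 Å shorter than the calculated value and counts as a hit. But the guess that N1-N7 would be the shorter forming bond at the transition state does not hold. In partner B the bond on its way out starts with N7-C2 at 1.35 Å at the reactant end of the path and then has N7-C2 at 1.52 Å at the transition state.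

Lengths alone leave the electronic side open, so on to charges and bond orders. Bond orders are Wiberg bond orders in the IAO basis and charges are IAO charges, at B3LYP-D3(BJ)/def2-SVP. For the charge flow, partner A has given up 0.31 e of charge at the transition state, and partner B has taken up 0.31 e of charge at the transition state. Atom N1 carries N1 with a charge of -0.38 e at the reactant end of the path and then N1 with a charge of -0.09 e at the transition state. Atom N7 carries N7 with a charge of -0.48 e at the reactant end of the path and then N7 with a charge of -0.42 e at the transition state.

The saddle-point structure has C6-C2 with a bond order of 0.76, N1-N7 with a bond order of 0.39 and N7-C2 with a bond order of 0.88. Beside these three stands C6-N5 with a bond order of 0.99. How far has each bond come? C6-C2 has covered 80% of the way to its product bond order. N1-N7 has covered 35% of the way to its product bond order. N7-C2 has covered 34% of the way to its product bond order. So bond breaking is less far along than the forecaster expected. Along the path N1-N7 lags behind C6-C2. Along the path C6-C2 changes before N7-C2. The path runs in one stage. The three forming and breaking bonds have made 50% of their change in bond order on average at the transition state. The blind forecast that the transition state would be central holds: this is a central transition state.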